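Which bonds change in the step `COC(=O)CC[C:1]([CH2:9]CC(=O)OC)=[O+:8][O-:7]>>COC(=O)CC/[C:1](=[CH:9]/CC(=O)OC)[O:8][OH:7]`, and where does its barrier stand among steps of its class when two kinds of calculation are set side by side?

The bond H9-O7 has to be made and the bond H9-C9 has to be broken. The step drawn here, read from left to right, is a 1,4-shift of a hydrogen from the syn alkyl group of a carbonyl oxide to its end oxygen. In the reactant, C1 is the carbon of the carbonyl oxide: it carries a double bond to O8, and O8 carries O7, with a formal positive charge on O8 and a formal negative charge on O7. C1 also bears two chains of identical constitution, each made of two methylene groups and ending in a methyl ester group. One of these chains is attached through C9, a methylene carbon that holds H9 and one further hydrogen. The atoms that link H9 to its destination are C9, C1 and O8, and O7 is the end of that row. In the product, O7 bears the former H9 and the formal charges are gone, which leaves a hydroperoxide group on C1. C9-C1 rises to a double bond, and C1-O8 drops to a single bond. C9 now bears one hydrogen and the remainder of its chain, a methylene group with the ester group on it, while C1 bears O8 and the other chain.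

Electronic energies in the gas phase, barriers from the reactant at its lowest located minimum; both levels on geometries from B3LYP-D3(BJ)/def2-SVP. From M06-2X/def2-TZVP to ωB97M-V/def2-TZVP this step's barrier goes from 19.2 kcal/mol to 18.2 kcal/mol: by -1.0 kcal/mol. For that change the class's median is -1.0 kcal/mol over 63 steps computed alike; eight of ten lie between -1.2 kcal/mol and -0.7 kcal/mol; this step lies inside that span. The barrier at ωB97M-V/def2-TZVP of a next step computed alike is estimated by its barrier at M06-2X/def2-TZVP with the class's median added, give or take 0.3 kcal/mol: in eight of ten cases or more a counted step stayed within the allowance. With no median added, this step's two barriers, 19.2 kcal/mol and 18.2 kcal/mol, are 1.0 kcal/mol apart; adding the median gives 18.2 kcal/mol and leaves 0.0 kcal/mol: within the allowance. This step is one of the 63 steps counted.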